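Every bond stays in place on both sides of this step, and the start and the end are drawn alike: `n1n(C)c(C[O:4][c:1]2nn3[c:2]([c:8]2-[c:9]2[c:3]([Cl:10])ccc[cH:6]2)[cH:5]nnc3-c2ccccc2F)nc1`. You asked how the chlorinated benzene ring gets round on the fused core, and the whole answer sits at bond C8-C9, which joins that ring to the core. The motion is a biaryl-type turn through the plane. Of the four atoms beside the axis, C3 bears a chlorine, C6 bears a hydrogen, C1 bears an ether oxygen and C2 belongs to a fused ring. Label O4 is that ether oxygen, Cl10 is that chlorine, H6 is that hydrogen, and H5 sits on the ring carbon one step beyond C2. The ether arm ends in a methyl-bearing triazole, and the far side of the core holds a fluorophenyl group. The neural network potential OrbMol v2 yielded both energies and geometries. Going through the plane brings C1 past C6 and C2 past C3. The drawing leaves four things open. How far does the turn go? Does the axis bond stretch on the way? Which contact tightens on each edge? How large is the barrier? Take the shape first, following the path from its start to its end. At the top of the barrier the twist of one ring against the other comes to 1°; it is about 55° in the starting form and about 55° in the final form. The torsion C1-C8-C9-C3 measures 180° at the top of the barrier. C8-C9 goes from 1.47 Å through 1.50 Å at the top of the barrier to 1.47 Å. In the starting form the angle C1-C8-C9 is 127°, at the top of the barrier 124°, in the final form 128°. On the edge where C1 faces C6, the closest contact at the top of the barrier is O4···H6 at 1.94 Å, and on the edge where C2 faces C3, the closest contact at the top of the barrier is H5···Cl10 at 2.28 Å. Now take the energies. Barriers count from the starting minimum, as gas-phase electronic energy. The path crosses a saddle point 13.1 kcal/mol above the start. The path began from a single starting conformer. That same saddle costs 11.6 kcal/mol for the reverse step. The potential stands in for ωB97M-V/def2-TZVPD. Counted from the start, the final form is 1.5 kcal/mol higher. The passage with C1 facing C3 was not computed.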